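`C=N[NH:8]C.C[CH2:4][CH:7]=O`

The ring of four reacting atoms at the saddle point of this step runs from C4 through H8 to N8 and C7 and back to C4, in the reaction `C=N[NH:8]C.C[CH2:4][CH:7]=O>>C[CH3:4].C=N[N:8](C)[CH:7]=O`. The steps classed with this one are steps that start from two molecules, taken from a public data set and computed anew; they share one pattern of bonds with it: a carbon-hydrogen bond forms, a carbon-nitrogen bond forms, a carbon-carbon bond breaks and a hydrogen-nitrogen bond breaks. Of a structure only the changing bonds, and which of them have an atom in common, decide on membership; 10 non-hydrogen atoms is the largest member's size. One reactant, `C=N[NH:8]C`, is the methylhydrazone of formaldehyde. Its chain runs from a methylene end, joined by a double bond to a nitrogen, through a single bond to N8, and N8 carries a methyl group and H8. The other reactant, `C[CH2:4][CH:7]=O`, is propanal. Its aldehyde carbon C7 carries the oxygen by a double bond, one hydrogen and C4; C4 is a methylene carbon with two hydrogens and a methyl group. Neither reactant as drawn carries a formal charge or holds a ring. At N8, N8-H8 breaks and C7-N8 forms; at C4, C4-C7 breaks and C4-H8 forms. The products are ethane, `C[CH3:4]`, whose C4 now bears the former H8, and `C=N[N:8](C)[CH:7]=O`, in which N8 now bears the formyl group of C7 in place of H8. The two barriers are taken from the separated molecules; one level serves throughout, B3LYP-D3(BJ)/def2-SVP in the gas phase, for geometries and harmonic frequencies too; in this class two molecules meet at the saddle point. A barrier with zero-point energy is the electronic barrier plus the change in the energy that vibrations retain at absolute zero. In electronic energy the barrier is 63.3 kcal/mol, with zero-point energy 60.7 kcal/mol: this step's correction comes to -2.6 kcal/mol. 88 steps counted for the class: a median correction of -1.9 kcal/mol, four in five between -2.9 kcal/mol and -0.5 kcal/mol; this step's correction lies inside that range. With only the electronic barrier of a further step in hand: take off 1.9 kcal/mol, keep 1.4 kcal/mol as margin; at least four of five counted steps lay inside. On this step the rule predicts 61.4 kcal/mol, the calculation finds 60.7 kcal/mol, 0.7 kcal/mol away, inside the margin.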